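For the step `COc1ccc([C@H:8]([CH2:1][CH:2]=[CH2:9])[CH:7]=[CH2:4])cc1>>COc1ccc(/[CH:8]=[CH:7]\[CH2:4][CH2:9][CH:2]=[CH2:1])cc1`, how high is the barrier, and how far does that number differ from one level of theory to another?

C9-C4 has to form and C1-C8 has to break. C9 and C4 are the two terminal alkene carbons, C1 and C8 are the two saturated carbons of the chain between them, and the methoxyphenyl group stands on C8. Along that chain, C2-C1 and C8-C7 each rise to a double bond, while C9-C2 and C7-C4 each drop to a single bond. The step drawn here, read from left to right, is a Cope rearrangement.

The saddle point and the minima on both sides were optimised at B3LYP-D3(BJ)/def2-SVP, in the gas phase. At the saddle point the reacting atoms form a ring of six atoms, and its shape is a boat. Every other level here is a single point on those geometries. Two questions are open. How high is the barrier at the level of the geometries? And what does each other level give for the barrier and the reaction energy on those same geometries?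

Unless the sentence names something else, read every energy as electronic energy at B3LYP-D3(BJ)/def2-SVP in the gas phase and every barrier as measured from the reactant at its lowest located minimum.

For the level of the geometries, the calculation gives a barrier of 37.7 kcal/mol in electronic energy above the reactant at its lowest located minimum at B3LYP-D3(BJ)/def2-SVP in the gas phase. Between the two ends of the step it finds a -4.6 kcal/mol reaction energy in electronic energy between the reactant and the product, each at its lowest located minimum at B3LYP-D3(BJ)/def2-SVP in the gas phase.

Staying with the same functional and taking the next basis set, the step carries a barrier of 37.2 kcal/mol in electronic energy above the reactant at its lowest located minimum at B3LYP-D3(BJ)/def2-TZVP//B3LYP-D3(BJ)/def2-SVP in the gas phase. Beside this barrier stands a -3.7 kcal/mol reaction energy in electronic energy between the reactant and the product, each at its lowest located minimum at B3LYP-D3(BJ)/def2-TZVP//B3LYP-D3(BJ)/def2-SVP in the gas phase. In electronic energy in the gas phase, the change from B3LYP-D3(BJ)/def2-SVP to B3LYP-D3(BJ)/def2-TZVP//B3LYP-D3(BJ)/def2-SVP moves the barrier, counted from the reactant at its lowest located minimum, by 0.5 kcal/mol: the two values count as about the same.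

A second functional comes next, and with it the calculation arrives at a barrier of 40.8 kcal/mol in electronic energy above the reactant at its lowest located minimum at PBE0-D3(BJ)/def2-TZVP//B3LYP-D3(BJ)/def2-SVP in the gas phase. The two ends of the step are then separated by a -3.9 kcal/mol reaction energy in electronic energy between the reactant and the product, each at its lowest located minimum at PBE0-D3(BJ)/def2-TZVP//B3LYP-D3(BJ)/def2-SVP in the gas phase. In electronic energy in the gas phase, the change from B3LYP-D3(BJ)/def2-SVP to PBE0-D3(BJ)/def2-TZVP//B3LYP-D3(BJ)/def2-SVP raises the barrier, counted from the reactant at its lowest located minimum, by 3.1 kcal/mol.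

Two levels then share a third functional, one basis set after the other. The first of them yields a barrier of 44.8 kcal/mol in electronic energy above the reactant at its lowest located minimum at M06-2X/6-31G(d)//B3LYP-D3(BJ)/def2-SVP in the gas phase, and the step comes with a -4.2 kcal/mol reaction energy in electronic energy between the reactant and the product, each at its lowest located minimum at M06-2X/6-31G(d)//B3LYP-D3(BJ)/def2-SVP in the gas phase. In electronic energy in the gas phase, the change from B3LYP-D3(BJ)/def2-SVP to M06-2X/6-31G(d)//B3LYP-D3(BJ)/def2-SVP raises the barrier, counted from the reactant at its lowest located minimum, by 7.1 kcal/mol.

The second of the pair yields a barrier of 44.6 kcal/mol in electronic energy above the reactant at its lowest located minimum at M06-2X/6-311+G(d,p)//B3LYP-D3(BJ)/def2-SVP in the gas phase, and here the step comes with a -2.6 kcal/mol reaction energy in electronic energy between the reactant and the product, each at its lowest located minimum at M06-2X/6-311+G(d,p)//B3LYP-D3(BJ)/def2-SVP in the gas phase. In electronic energy in the gas phase, the change from B3LYP-D3(BJ)/def2-SVP to M06-2X/6-311+G(d,p)//B3LYP-D3(BJ)/def2-SVP raises the barrier, counted from the reactant at its lowest located minimum, by 6.9 kcal/mol.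

The fourth functional closes the series with a barrier of 47.4 kcal/mol in electronic energy above the reactant at its lowest located minimum at ωB97M-V/def2-TZVP//B3LYP-D3(BJ)/def2-SVP in the gas phase. Its companion for the two ends of the step is a -2.1 kcal/mol reaction energy in electronic energy between the reactant and the product, each at its lowest located minimum at ωB97M-V/def2-TZVP//B3LYP-D3(BJ)/def2-SVP in the gas phase. In electronic energy in the gas phase, the change from B3LYP-D3(BJ)/def2-SVP to ωB97M-V/def2-TZVP//B3LYP-D3(BJ)/def2-SVP raises the barrier, counted from the reactant at its lowest located minimum, by 9.7 kcal/mol.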